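`c1ccc(cc1/[CH:9]=[CH:4]/[C:1](c1c(Cl)c(Cl)c(cc1)Cl)=O)OCc1ccccc1.C([S-:8])CO`

A: On the left, C9 carries one hydrogen and a phenyl ring with a benzyloxy group in the meta position. C1 carries the carbonyl oxygen and a phenyl ring with three chlorines, one of them ortho to C1. C4 lies between these two carbons and bears one hydrogen. S8 bears the negative charge of the thiolate, and a hydroxyethyl chain hangs on it: `c1ccc(cc1/[CH:9]=[CH:4]/[C:1](c1c(Cl)c(Cl)c(cc1)Cl)=O)OCc1ccccc1.C([S-:8])CO>>c1c(cc(OCc2ccccc2)cc1)[C@H:9]([S:8]CCO)/[CH:4]=[C:1](/[O-])c1c(c(Cl)c(Cl)cc1)Cl`.

B: What class of step is this?

A: The drawing shows a conjugate addition of a thiolate to an unsaturated carbonyl compound.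

B: And which bonds change in the drawing?

A: C9-S8 forms as a new bond. C4-C9 becomes single, C1-C4 rises to a double bond, and the bond from C1 to its oxygen drops to a single bond. In the product the oxygen on C1 bears the negative charge.

B: How close are S8 and C9 at the saddle?

A: The optimised transition state shows C9-S8 measuring 2.45 Å in the transition state, and the other picture has C9-S8 of length 1.93 Å at the product end. For the next question, charges and Wiberg bond orders stem from GFN2-xTB.

B: What do the bonds between C1, C4, C9 and S8 look like at that transition state?

A: The structure has a bond order of 0.36 for C9-S8 at the transition state, a bond order of 1.46 for C4-C9 and a bond order of 1.24 for C1-C4.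

B: Which partner gives electrons, and which receives them?

A: The hydroxyethanethiolate has given up electron density at the transition state, and the substrate has taken up electron density at the transition state.

B: How high is the barrier?

A: Coordinates and energies stem from a neural network potential named OrbMol v2. The potential approximates ωB97M-V/def2-TZVPD. A small network trained on related steps at the potential's target DFT level corrected both geometries and energies. Throughout, the measure is gas-phase electronic energy, from the complex of the two partners. For this step the calculation finds a 4.9 kcal/mol barrier. Only one starting arrangement and conformer of the partners was followed.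

B: And where does the step finish in energy?

A: The calculation shows an energy change of 1.9 kcal/mol from start to end of the path. A hydrogen bond that is not drawn joins a hydroxyl hydrogen to S8 at all three points. One barrier of the step, forward or back, is near the error of the method. The saddle point lies below the separated partners.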